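The four-membered ring of `C[C:7]1=[CH:2][C@@H:5](c2cccnc2)[O:1]1` holds O1, C7, C2 and C5, with the double bond between C7 and C2. A methyl group sits on C7, C2 bears one hydrogen, and C5, the saturated ring carbon, carries one hydrogen and a pyridine ring, joined through a carbon that is separated from the ring nitrogen by one further ring atom. The reaction as drawn is `C[C:7]1=[CH:2][C@@H:5](c2cccnc2)[O:1]1>>C[C:7](/[CH:2]=[CH:5]/c1cccnc1)=[O:1]`. As drawn, from left to right, this step is a four-electron ring opening of a 2H-oxete. Read from the two structures, O1-C5 breaks, O1-C7 rises to a double bond, C2-C5 rises to a double bond and C7-C2 drops to a single bond. The methyl group stays on C7 and the pyridine ring stays on C5.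

How high is the saddle point between these two structures, and can one number describe it? What changes when the bare electronic energy gives way to other kinds of energy, and what changes when the count starts from another point?

The level is ωB97M-V/def2-TZVP//B3LYP-D3(BJ)/def2-SVP in the gas phase and the energies are given in electronic energy, unless something else is named; a barrier is counted from the reactant at its lowest located minimum. For the ring opening, the calculation finds a barrier of 22.1 kcal/mol in electronic energy above the reactant at its lowest located minimum at ωB97M-V/def2-TZVP//B3LYP-D3(BJ)/def2-SVP in the gas phase. Next the zero-point energy enters, and the step shows a barrier of 20.7 kcal/mol in electronic energy with zero-point energy above the reactant at its lowest located minimum at ωB97M-V/def2-TZVP//B3LYP-D3(BJ)/def2-SVP in the gas phase.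

The enthalpy of activation is the difference in enthalpy between the transition state and the reactant. For this quantity the ring opening has a barrier of 20.7 kcal/mol in enthalpy above the reactant at its lowest located minimum at ωB97M-V/def2-TZVP//B3LYP-D3(BJ)/def2-SVP in the gas phase.

Free energy is the next kind, and here the step has a barrier of 21.0 kcal/mol in free energy (harmonic, 1 atm) above the reactant at its lowest located minimum at ωB97M-V/def2-TZVP//B3LYP-D3(BJ)/def2-SVP in the gas phase. Going from electronic energy to free energy (harmonic, 1 atm) at B3LYP-D3(BJ)/def2-SVP in the gas phase lowers the barrier, counted from the reactant at its lowest located minimum, by 1.1 kcal/mol. The treatment of the low modes is a further setting, and with it the calculation arrives at a barrier of 20.8 kcal/mol in free energy (low modes after Grimme, 1 atm) above the reactant at its lowest located minimum at ωB97M-V/def2-TZVP//B3LYP-D3(BJ)/def2-SVP in the gas phase. The standard state is the last setting on this route. With the harmonic modes the step then shows a barrier of 21.0 kcal/mol in free energy (harmonic, 1 M) above the reactant at its lowest located minimum at ωB97M-V/def2-TZVP//B3LYP-D3(BJ)/def2-SVP in the gas phase. With the low modes after Grimme it shows a barrier of 20.8 kcal/mol in free energy (low modes after Grimme, 1 M) above the reactant at its lowest located minimum at ωB97M-V/def2-TZVP//B3LYP-D3(BJ)/def2-SVP in the gas phase.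

From where is the count made? Every barrier so far starts from one zero, and the path of the step offers a second starting point at its own reactant end. Counted from there, the ring opening has a barrier of 21.8 kcal/mol in electronic energy above the minimum at the reactant end of the path at ωB97M-V/def2-TZVP//B3LYP-D3(BJ)/def2-SVP in the gas phase.

Where does the step lead? The step shows a reaction energy in electronic energy between the minima at the two ends of the path at B3LYP-D3(BJ)/def2-SVP in the gas phase that comes to -31.7 kcal/mol. It also shows a reaction energy in electronic energy between the minima at the two ends of the path at ωB97M-V/def2-TZVP//B3LYP-D3(BJ)/def2-SVP in the gas phase that comes to -26.6 kcal/mol.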